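Both reactants are the same molecule, `O=C=CC(F)(F)F`, written once as `O=[C:5]=[CH:4]C(F)(F)F` and once as `O=[C:1]=[CH:9]C(F)(F)F`. Each has a cumulated chain of oxygen, carbon and carbon. In one molecule the central carbon is C5 and the terminal carbon is C4; in the other they are C1 and C9. C4 and C9 each carry one hydrogen and one trifluoromethyl group, while C5 and C1 each carry the doubly bonded oxygen and nothing else. The product `O=[C:5]1[C@@H:4](C(F)(F)F)[C:1](=O)[C@@H:9]1C(F)(F)F` is a four-membered carbon ring in which carbonyl carbons alternate with carbons that bear a trifluoromethyl group. The two molecules are therefore joined head to tail. C4-C1 forms, and C5-C9 forms. In the same step C4-C5 drops to a single bond, and C9-C1 drops to a single bond. The two carbon-oxygen double bonds are drawn unchanged on both sides, and C4 and C9 become stereocentres of the ring.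

The drawn structures leave the energies open. How high is the saddle point of this ring closure, and how does the number depend on the level at which it is evaluated? All stationary points were optimised at B3LYP-D3(BJ)/def2-SVP, and every other level is a single point on those structures. A convention is needed at this stage: what follows is electronic energy at B3LYP-D3(BJ)/def2-SVP in the gas phase wherever nothing else is named, with each barrier counted from the separated molecules. At the geometry's own level the ring closure has a barrier of 19.6 kcal/mol in electronic energy above the separated molecules at B3LYP-D3(BJ)/def2-SVP in the gas phase. The product side is described by a reaction energy of -23.6 kcal/mol in electronic energy between the separate, relaxed molecules of the two sides at B3LYP-D3(BJ)/def2-SVP in the gas phase.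

What do the two other levels give for the same step? The first of them yields a barrier of 25.0 kcal/mol in electronic energy above the separated molecules at M06-2X/6-311+G(d,p)//B3LYP-D3(BJ)/def2-SVP in the gas phase. Against the geometry's own level, going from B3LYP-D3(BJ)/def2-SVP to M06-2X/6-311+G(d,p)//B3LYP-D3(BJ)/def2-SVP, in electronic energy in the gas phase, raises the barrier, counted from the separated molecules, by 5.5 kcal/mol. For the two sides of the equation this level gives a reaction energy of -20.0 kcal/mol in electronic energy between the separate, relaxed molecules of the two sides at M06-2X/6-311+G(d,p)//B3LYP-D3(BJ)/def2-SVP in the gas phase. The remaining level assigns the step a barrier of 26.5 kcal/mol in electronic energy above the separated molecules at M06-2X/def2-TZVP//B3LYP-D3(BJ)/def2-SVP in the gas phase. Its product side comes out with a reaction energy of -17.8 kcal/mol in electronic energy between the separate, relaxed molecules of the two sides at M06-2X/def2-TZVP//B3LYP-D3(BJ)/def2-SVP in the gas phase. Set against the level of the optimisation, going from B3LYP-D3(BJ)/def2-SVP to M06-2X/def2-TZVP//B3LYP-D3(BJ)/def2-SVP, in electronic energy in the gas phase, raises the barrier, counted from the separated molecules, by 7.0 kcal/mol.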